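`O=[C:2]=[CH:1]F.COc1ccccc1[CH:8]=[O:5]>>COc1ccccc1[C@H:8]1[C@H:1](F)[C:2](=O)[O:5]1`

`C[CH:1]=[C:2]=O.COc1ccccc1[CH:8]=[O:5]>>COc1ccccc1[C@@H:8]1[C@@H:1](C)[C:2](=O)[O:5]1`

As drawn, from left to right, either reaction is a [2+2] cycloaddition of a ketene with a carbonyl compound to a beta-lactone.

Same aldehyde in both the fluoro member and the methyl member: a benzene ring carrying a formyl group, with C8 as its carbon and O5 as its oxygen, and a methoxy group on the neighbouring ring carbon. Same ketene skeleton too: C2 is the central carbon, double-bonded to its own oxygen and to C1, and C1 is the end carbon, carrying one hydrogen. The bond changes are identical in both reactions. C1-C8 forms and C2-O5 forms, so two new bonds join ketene and aldehyde. C1-C2 drops to a single bond, and C8-O5 drops to a single bond. No atom is lost: each product holds every atom of its two partners. The one change between the members is the group on C1: a fluorine atom in the fluoro member, a methyl group in the methyl member. That group sits directly on a reacting atom, the ketene end that bonds to C8. Each product is a four-membered ring of C1, C2, O5 and C8, with C2 keeping its outer carbonyl oxygen. C8 carries the methoxyphenyl ring and a hydrogen; C1 carries a hydrogen and the varied group.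

Each structure is optimised at B3LYP-D3(BJ)/def2-SVP, and the harmonic frequencies are computed on it at the same level; either member's barrier starts from the separated molecules; no lower barrier is named where the two lie within 1.0 kcal/mol; every barrier below is computed at B3LYP-D3(BJ)/def2-SVP in the gas phase; zero-point-corrected means that the zero-point energy of the harmonic vibrations is added to the electronic energy.

The fluoro member comes to a barrier of 2.9 kcal/mol in electronic energy, the methyl member to one of 13.5 kcal/mol, a gap of 10.6 kcal/mol with the fluoro member as the lower.

In the zero-point-corrected energy, the fluoro member has a barrier of 4.4 kcal/mol and the methyl member one of 15.0 kcal/mol; the gap is 10.6 kcal/mol, and the lower barrier is the fluoro member's.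

The fluoro member's barrier moves by +1.5 kcal/mol from electronic energy to the zero-point-corrected energy, the methyl member's by +1.5 kcal/mol: taken as the methyl member's barrier less the fluoro member's, the gap is +10.6 kcal/mol before the change and after, no move to the tenth.

With 461 pairs of 357 reactions of this class counted, a barrier's move has a median size of 1.6 kcal/mol, a gap's move one of 0.1 kcal/mol, and eight of ten gaps move by no more than 0.3 kcal/mol; among the 338 pairs with a called gap in electronic energy the order is the same in the zero-point-corrected energy for 333, the other way round for none and too close to call for 5; the count holds this pair too.

If a further pair of this class is in question, take the gap in electronic energy as the estimate of the gap in the zero-point-corrected energy, usually to within 0.3 kcal/mol; a barrier by itself moves by 1.6 kcal/mol in the median, at least twice as far as a gap (0.1 kcal/mol); what is counted is how the change of the kind of energy carries through a pair, not the error of the harmonic treatment.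

The gap of this pair moves by 0.0 kcal/mol, which lies within the 0.3 kcal/mol of eight in ten; the pair's order holds: the fluoro member has the lower barrier in electronic energy and in the zero-point-corrected energy.

How often such an estimate holds was counted on some computed cases of the class; for further cases it may hold less often.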